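`c1n[cH:9][n:8][n:3][cH:7]1.CO[C:2]#[CH:5]`

How far apart do two kinds of calculation on one set of geometries put the barrier of the step below, and what allowance does that leave for a next step of its class? A methoxy group sits on C2 of the alkyne `CO[C:2]#[CH:5]`, and C5, the other alkyne carbon, bears hydrogen. The six-membered ring of `c1n[cH:9][n:8][n:3][cH:7]1` holds three nitrogens; C7 bears hydrogen and is bonded to N3, C9 bears hydrogen and is bonded to N8, and N3 is bonded to N8. The step as drawn is `c1n[cH:9][n:8][n:3][cH:7]1.CO[C:2]#[CH:5]>>CO[c:2]1[cH:7]cn[cH:9][cH:5]1.[N:3]#[N:8]`. The step drawn here, read from left to right, is a Diels-Alder reaction of a triazine or pyridazine with an alkyne in which dinitrogen leaves in the same kinetic step. From the saddle point the path followed at this level leads down to the aromatic ring and dinitrogen and passes the bicyclic adduct's geometry without stopping at a minimum. C7-C2 forms and C9-C5 forms, joining the alkyne carbons to the ring. C7-N3 breaks and N8-C9 breaks, releasing N3 and N8 as dinitrogen, `N#N`. The product `CO[c:2]1[cH:7]cn[cH:9][cH:5]1` has a new six-membered ring with one nitrogen, in which C2 bears the methoxy group and C5, C7 and C9 each bear hydrogen. Counted from the separated molecules: electronic energies, gas phase, geometries from B3LYP-D3(BJ)/def2-SVP throughout. This step's barrier reads 26.3 kcal/mol at B3LYP/def2-SVP and 19.3 kcal/mol at B3LYP-D3(BJ)/def2-SVP, a move by -7.0 kcal/mol. Computed alike, 296 steps of its class show a median move of -10.0 kcal/mol; the middle eight tenths reach from -11.9 kcal/mol to -8.5 kcal/mol: this step lies over the upper end of that span. Take what B3LYP/def2-SVP gives for the barrier of a next step computed alike, add the class's median, and the result estimates the B3LYP-D3(BJ)/def2-SVP barrier within an allowance of 1.9 kcal/mol: no fewer than eight of ten counted steps lay within the allowance. By themselves this step's two barriers differ by 7.0 kcal/mol; the sum with the median is 16.3 kcal/mol, 3.0 kcal/mol the distance left: outside the allowance. This step is one of the 296 steps counted.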